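Two bonds have to be made in `COC(=O)Oc1cccc([C:1]#[N+:9][S-:2])c1.C[CH:4]=[CH2:3]>>COC(=O)Oc1cccc([C:1]2=[N:9][S:2][CH2:3][C@H:4]2C)c1`, and they are C1-C4 and S2-C3. No bond in the drawing breaks outright. C4-C3 drops to a single bond, and C1-N9, drawn triple on the left, is drawn double on the right. C1 carries the aryl ring, whose meta position holds a methyl carbonate group. C4 carries the methyl group, and C3 is the methylene end of the alkene. The terminal sulfur S2 thus meets C3, while C1 meets C4. The product contains a five-membered ring in which sulfur and nitrogen stand next to each other.

The step drawn here, read from left to right, is a 1,3-dipolar cycloaddition of a nitrile sulfide to an alkene.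

How high is the saddle point between these two ends? When a barrier is quoted for it, which number is meant, and how far does that number move from one kind of energy to the next? Which reference for the separated molecules stands behind it?

In what follows, the level is ωB97M-V/def2-TZVP//B3LYP-D3(BJ)/def2-SVP in the gas phase and the energies are given in electronic energy, unless something else is named; a barrier is counted from the separated molecules. On this count the calculation finds a 9.5 kcal/mol barrier in electronic energy above the separated molecules at ωB97M-V/def2-TZVP//B3LYP-D3(BJ)/def2-SVP in the gas phase. That number starts a ladder of kinds of energy, and each rung keeps the same saddle point and the same two separated molecules.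

Zero-point energy is the next rung. With that term in place, the saddle point shows a 10.6 kcal/mol barrier in electronic energy with zero-point energy above the separated molecules at ωB97M-V/def2-TZVP//B3LYP-D3(BJ)/def2-SVP in the gas phase. Enthalpy comes next, and here the calculation has a 10.1 kcal/mol barrier in enthalpy above the separated molecules at ωB97M-V/def2-TZVP//B3LYP-D3(BJ)/def2-SVP in the gas phase. Stated as a shift, going from electronic energy to enthalpy at B3LYP-D3(BJ)/def2-SVP in the gas phase moves the barrier, counted from the separated molecules, by 0.6 kcal/mol, which counts as about the same.

The free energy of activation is the difference in Gibbs free energy between the saddle point and the separated molecules in their standard state, the quantity that enters a rate constant. In the harmonic treatment the calculation arrives at a 23.4 kcal/mol barrier in free energy (harmonic, 1 atm) above the separated molecules at ωB97M-V/def2-TZVP//B3LYP-D3(BJ)/def2-SVP in the gas phase. Stated as a change, going from electronic energy to free energy (harmonic, 1 atm) at B3LYP-D3(BJ)/def2-SVP in the gas phase raises the barrier, counted from the separated molecules, by 13.8 kcal/mol. The treatment of the low vibrational modes is the next choice. Changing that treatment alone leads to a 23.7 kcal/mol barrier in free energy (low modes after Grimme, 1 atm) above the separated molecules at ωB97M-V/def2-TZVP//B3LYP-D3(BJ)/def2-SVP in the gas phase.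

The standard state is the last choice on the ladder: the separated molecules can be referred to a pressure or to a concentration. For the harmonic treatment, the concentration reference brings a 21.5 kcal/mol barrier in free energy (harmonic, 1 M) above the separated molecules at ωB97M-V/def2-TZVP//B3LYP-D3(BJ)/def2-SVP in the gas phase. For the low-mode treatment, it brings a 21.9 kcal/mol barrier in free energy (low modes after Grimme, 1 M) above the separated molecules at ωB97M-V/def2-TZVP//B3LYP-D3(BJ)/def2-SVP in the gas phase.

All of these numbers belong to one and the same saddle point. What remains is where the step leads.

The path ends with a reaction energy in electronic energy between the minima at the two ends of the path at B3LYP-D3(BJ)/def2-SVP in the gas phase that comes to -36.4 kcal/mol. The same path also has a reaction energy in electronic energy between the minima at the two ends of the path at ωB97M-V/def2-TZVP//B3LYP-D3(BJ)/def2-SVP in the gas phase that comes to -46.4 kcal/mol.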